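In `CC[CH:7]=[N+:6]=[N-:4].CN(C)[C:2]#[C:8]C>>CC[C@H:7]1[N:6]=[N:4][C:8](C)=[C:2]1N(C)C`, C7 of the diazo compound carries an ethyl group and one hydrogen; bonded to it stands N6, with a formal positive charge, then the end nitrogen N4, with a formal negative charge. As drawn, from left to right, this step is a 1,3-dipolar cycloaddition of a diazo compound to an alkyne. The alkyne has a different group at each end: C2 bears a dimethylamino group, bonded through its nitrogen, and C8 bears a methyl group. Neither alkyne carbon carries a hydrogen. Two bonds form, C7-C2 and N4-C8, and they tie both ends of the diazo unit to the alkyne carbons. C7 meets the carbon with the amino group, and N4 meets the carbon with the methyl group. C7-N6 drops to a single bond. C2-C8, a triple bond in the alkyne, is a double bond in the product. What is new in the product is a neutral five-membered ring, in which C7 is a stereocentre bearing the ethyl group and its hydrogen.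

Geometries from B3LYP-D3(BJ)/def2-SVP; on them electronic energies in the gas phase, barriers from the complex of the two partners. This step's barrier reads 22.1 kcal/mol at B3LYP-D3(BJ)/def2-SVP and 23.4 kcal/mol at B3LYP-D3(BJ)/def2-TZVP, a move by +1.3 kcal/mol. In its class the 54 steps computed alike have a median move of +0.7 kcal/mol; eight of ten moves range from 0.0 kcal/mol to +1.2 kcal/mol: this step lies over the upper end of that span. What carries over to a next step computed alike is the barrier at B3LYP-D3(BJ)/def2-SVP plus the class's median, with an allowance of 0.7 kcal/mol, as an estimate of the barrier at B3LYP-D3(BJ)/def2-TZVP: among the steps counted the allowance covered eight of ten or more. Left as it stands, this step's 22.1 kcal/mol at B3LYP-D3(BJ)/def2-SVP lies 1.3 kcal/mol from its barrier at B3LYP-D3(BJ)/def2-TZVP; the median puts the sum at 22.8 kcal/mol, a distance of 0.6 kcal/mol: within the allowance; the allowance is the greater distance from the median to an end of the span, so a step past the end nearer the median may still lie within it. This step is itself among the 54 steps counted.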